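Two reactions go up on the board, the first reaction `[H]/N=C/[C:12]1([OH:4])C[CH2:13]1.[N:10]#[N:11]>>[H]/N=C/[C:12](C[CH2:13]/[N:10]=[N:11]\[H])=[O:4]` and the second reaction `C[C:14](N)=[O:7].C[O:2][CH2:5]C>>C[O:2][C:14](C)(N)[O:7][CH2:5]C`. Between the cyclopropane ring that dinitrogen opens and the amide carbonyl that takes up an ether, which barrier stands higher in electronic energy, and how much of a gap is left between them in free energy?

Let us take the first reaction slowly. We read `[H]/N=C/[C:12]1([OH:4])C[CH2:13]1` atom by atom. The three-membered ring holds C12, C13 and one unlabelled methylene carbon. C13 is a plain methylene corner of that ring. C12 is the busy corner: it carries a hydroxyl group, oxygen O4 with hydrogen H4, and an imine group, a carbon with one hydrogen doubly bonded to a nitrogen that has a hydrogen of its own. Its partner is `[N:10]#[N:11]`, dinitrogen, with N10 and N11 joined by a triple bond and nothing else on either atom.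

Now we trace the hydrogen. O4-H4 breaks and N11-H4 forms, so H4 ends on N11. In the same step C13-C12 breaks, which opens the ring, and C13-N10 forms. C12-O4 rises to a double bond, and N10-N11 drops to a double bond from the triple bond drawn on the left. We walk round the reacting atoms in turn, H4, O4, C12, C13, N10, N11, and back to H4: at the transition state they form a ring of six atoms.

What stands on the right is `[H]/N=C/[C:12](C[CH2:13]/[N:10]=[N:11]\[H])=[O:4]`, an open chain. C12 is now a ketone carbon, flanked by the imine group and by the unlabelled methylene carbon, which still joins it to C13. C13 carries N10, N10 is double-bonded to N11, and N11 holds the former H4. The ring, the hydroxyl group and the triple bond are gone; a ketone and a nitrogen-nitrogen double bond capped by hydrogen are new. The imine group comes through untouched.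

Turn to the second reaction. Its drawing starts from `C[C:14](N)=[O:7]`, acetamide, with `C[O:2][CH2:5]C`, ethyl methyl ether, as its partner. C14 is the carbonyl carbon, bearing a methyl group and an amino group, and O7 is its oxygen. O2 is the ether oxygen, with a methyl group on one side and, on the other, C5, the methylene carbon of the ethyl group.

Here O2-C14 forms and C5-O7 forms, while C5-O2 breaks. C14-O7 drops to a single bond. Read as a motion, the ethyl group leaves O2 and ends on O7, while O2 keeps its methyl group and ends on C14. The reacting atoms O2, C14, O7 and C5 form a ring of four atoms at the transition state.

On the right stands `C[O:2][C:14](C)(N)[O:7][CH2:5]C`. C14 now has four single bonds: to its methyl group, to its amino group, to a methoxy group through O2 and to an ethoxy group through O7. The carbonyl group is gone, and one carbon now bears two oxygens and a nitrogen.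

Now we read across the board. In one drawing a small ring opens and a chain is left; the other drawing has open chains on both sides of the arrow. One reaction makes a carbonyl group, the other uses one up. In the first reaction a hydrogen passes from oxygen to nitrogen; in the second reaction heavy atoms alone change partners. The first reaction has two bonds forming and two breaking, the second reaction two forming and one breaking.

Across the two drawings, one or more of the bonds that form or break in the first reaction end at a hydrogen atom, in the second reaction none does; both start from two molecules and end as one; the two are paired because their electronic barriers lie within 5.0 kcal/mol, their heavy atoms within three, they share no molecule and are not of one class.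

Each barrier is counted from the separated molecules; all stand at ωB97M-V/def2-TZVP on geometries from B3LYP-D3(BJ)/def2-SVP in the gas phase. Zero-point and thermal terms come from a frequency calculation at B3LYP-D3(BJ)/def2-SVP, at 298.15 K.

For the first reaction, in kcal/mol: 78.4 in electronic energy, 77.7 with zero-point energy, 76.8 as an enthalpy, 87.4 as a free energy (harmonic, 1 atm), 85.7 as a free energy (low modes after Grimme, 1 M).

For the second reaction, in kcal/mol: 75.1 in electronic energy, 75.2 with zero-point energy, 74.4 as an enthalpy, 88.6 as a free energy (harmonic, 1 atm), 86.5 as a free energy (low modes after Grimme, 1 M).

At 298.15 K a move of the standard state from 1 atm to 1 M takes 1.9 kcal/mol (RT ln 24.46) off both free-energy barriers: two molecules become one saddle point in each reaction. What is left of the last step once the standard state is set aside, +0.2 in the first reaction and -0.2 kcal/mol in the second, is the low modes' treatment after Grimme.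

The first reaction's barrier is the higher by 3.3 kcal/mol in electronic energy; in free energy (low modes after Grimme, 1 M) no more than 1.0 kcal/mol lies between the two. Zero-point energy changes the first reaction's barrier less the second's by -0.8, the step to enthalpy by -0.1, the step to free energy by -3.6 and the last step by +0.4 kcal/mol: -4.1 kcal/mol in all, from +3.3 kcal/mol in electronic energy to -0.8 kcal/mol in free energy (low modes after Grimme, 1 M); a plus raises the first reaction's barrier against the second's. The largest of the four parts is that of the step to free energy; among pairs of this kind (a hydrogen at the changing bonds in one reaction alone; both from two molecules to one) chosen as this one is, computed alike, in which one step leads at all, it is that step in 42 of every 100. From enthalpy to free energy (harmonic, 1 atm) the second reaction's barrier shifts by +14.2 and the first reaction's by +10.6 kcal/mol; 3.6 kcal/mol lies between the two steps, and the higher one is the second reaction's. Of the first reaction's step of +10.6 kcal/mol from enthalpy to free energy (harmonic, 1 atm), translation gives +10.4, rotation +2.4, the vibrations -2.2 kcal/mol. The second reaction: translation +10.8, rotation +5.8, vibrations -2.4 kcal/mol: together the step of +14.2 kcal/mol from enthalpy to free energy (harmonic, 1 atm). The gap between the two steps comes from the motion of whole molecules (translation and rotation), 3.8 kcal/mol; 0.2 kcal/mol of it is taken back by the vibrations; the larger of the two differences comes from the motion of whole molecules in 82 of 100 pairs of this kind in which this step leads. The zero-point step is the lower where a hydrogen is among the atoms whose bonds form or break, as in 67 of 100 pairs of this kind; here every pair of the kind is counted, whichever step leads, and only the two zero-point steps are compared.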